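`C[CH2:1][OH:4].COC[N:5]=[CH2:3]>>C[CH:1]=[O:4].COC[NH:5][CH3:3]`

`C[CH2:1][OH:4].CC(C)[N:5]=[CH2:3]>>C[CH:1]=[O:4].CC(C)[NH:5][CH3:3]`

One class holds both reactions shown: taken from left to right as drawn, either one is an uncatalysed transfer of two hydrogens from an alcohol to an imine.

The methoxymethyl member and the isopropyl member have the same alcohol, `C[CH2:1][OH:4]`, on the left-hand side and the same aldehyde, `C[CH:1]=[O:4]`, on the right-hand side. Beside the alcohol stands an imine: `[CH2:3]=[N:5]COC` in the methoxymethyl member, `[CH2:3]=[N:5]C(C)C` in the isopropyl member. Beside the aldehyde stands a secondary amine: `[CH3:3][NH:5]COC` in the methoxymethyl member, `[CH3:3][NH:5]C(C)C` in the isopropyl member. In both members the right-hand side has the new bonds H1-C3 and H4-N5, and H1-C1 and O4-H4 are lost. C1-O4 rises to a double bond and C3-N5 drops to a single bond. The one group that is changed is the group on N5: methoxymethyl in one member, isopropyl in the other. It sits on N5 itself on each side, in the imine on the left and in the amine on the right, and N5 is an atom whose bonds change.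

For both members the reaction energy is taken between the separate, relaxed molecules of the two sides, right-hand side less left-hand side; lower means further towards the negative; at 1.0 kcal/mol or less apart, two reaction energies are too close to call; the level B3LYP-D3(BJ)/def2-SVP and the gas phase are common to the four reaction energies; the same structures, optimised at B3LYP-D3(BJ)/def2-SVP, are used for both kinds of energy, and the harmonic frequencies come from that level; the conditions behind a free energy are an ideal gas at 1 atm for each molecule, and 298.15 K. In electronic energy the methoxymethyl member shows a reaction energy of -12.7 kcal/mol, the isopropyl member one of -9.2 kcal/mol; the methoxymethyl member's reaction energy is the lower of the two, by 3.5 kcal/mol. In free energy the reaction energy of the methoxymethyl member is -13.2 kcal/mol and that of the isopropyl member -9.7 kcal/mol: a difference of 3.5 kcal/mol, and the methoxymethyl member lies lower. Subtracting the methoxymethyl member's reaction energy from the isopropyl member's gives the energy of a formal exchange: the isopropyl member's reaction forwards, the methoxymethyl member's backwards. The methoxymethyl member's reaction energy shifts by -0.5 kcal/mol between electronic energy and free energy; the isopropyl member's shifts by -0.5 kcal/mol; the difference is +3.5 kcal/mol both times: unchanged to the tenth. For 133 pairs from 123 reactions of the class, this change of the kind of energy shifts a reaction energy by 0.5 kcal/mol and the difference within a pair by 0.3 kcal/mol, median sizes; in eight pairs out of ten the difference changes by at most 0.8 kcal/mol; ranking is possible in electronic energy for 91 pairs: in free energy the ranking comes out the same in 87, opposite in none, too close to call in 4; this pair is part of that count. On a further pair from this class, no correction is applied: the difference in electronic energy is taken over in free energy, and eight times out of ten that misses by 0.8 kcal/mol or less; the ranking is kept in 87 of 91 ranked pairs; single reaction energies are shifted more, but less than twice as much: 0.5 kcal/mol against 0.3 kcal/mol in the median; what is measured is the change of the kind of energy, not the error of the harmonic treatment. The rule holds exactly here: the difference is the same to the tenth at both settings; in electronic energy as in free energy, the lower reaction energy belongs to the methoxymethyl member.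

How often such an estimate holds was counted on some computed cases of the class; for further cases it may hold less often.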